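Start with what sits on the reacting atoms in `N#Cc1cccc([N:9]=[N+:8]=[N-:6])c1.COC(=O)C[C:5]#[CH:2]>>COC(=O)C[c:5]1[n:9](-c2cccc(C#N)c2)[n:8][n:6][cH:2]1`. On the azide, N9 carries an aryl ring with a cyano group in the meta position, and N6 is the free end of the chain. On the alkyne, C2 bears a hydrogen, and C5 bears a methylene that leads on to an ester group. Which bonds must form? Two of them: N9-C5 and N6-C2. The product is drawn with a five-membered ring of three nitrogens and two carbons.

As drawn, from left to right, this step is a 1,3-dipolar cycloaddition of an azide to an alkyne.

What would you expect from the structures alone? The forecaster reasoned that the cyano group would pull electron density from the ring and the azide. It expected only a mild inductive pull from the ester group, one carbon removed from the triple bond. The forecaster judged that neither partner would be strongly polarized toward the other. It expected the orbital gap to stay large. For the overall energy, the forecaster reasoned that two pi bonds would become two sigma bonds. It expected a further gain from the new ring and from using up a high-energy azide.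

Now you need a convention. The level is ωB97M-V/def2-TZVP//B3LYP-D3(BJ)/def2-SVP in the gas phase, the energies are given in electronic energy and a barrier is counted from the separated molecules, unless something else is named.

So how high is the saddle point? The calculation places it at a barrier of 16.5 kcal/mol above the separated molecules, in electronic energy at ωB97M-V/def2-TZVP//B3LYP-D3(BJ)/def2-SVP in the gas phase. As for that barrier, the blind forecast of 24.0 kcal/mol for the barrier in electronic energy above the separated molecules at ωB97M-V/def2-TZVP//B3LYP-D3(BJ)/def2-SVP in the gas phase turned out 7.5 kcal/mol too high.

Now walk up the ladder of energies with me. The next rung is a barrier of 17.5 kcal/mol above the separated molecules, in electronic energy with zero-point energy at ωB97M-V/def2-TZVP//B3LYP-D3(BJ)/def2-SVP in the gas phase. Then you reach a barrier of 17.0 kcal/mol above the separated molecules, in enthalpy at ωB97M-V/def2-TZVP//B3LYP-D3(BJ)/def2-SVP in the gas phase. And free energy? Here you find a barrier of 31.2 kcal/mol above the separated molecules, in free energy (harmonic, 1 atm) at ωB97M-V/def2-TZVP//B3LYP-D3(BJ)/def2-SVP in the gas phase. The treatment of the low modes brings you to a barrier of 32.0 kcal/mol above the separated molecules, in free energy (low modes after Grimme, 1 atm) at ωB97M-V/def2-TZVP//B3LYP-D3(BJ)/def2-SVP in the gas phase.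

The standard state of a free energy for a dissolved species is the reference concentration at which that species is counted. Change the standard state and you find a barrier of 29.3 kcal/mol above the separated molecules, in free energy (harmonic, 1 M) at ωB97M-V/def2-TZVP//B3LYP-D3(BJ)/def2-SVP in the gas phase. The low-mode treatment then gives a barrier of 30.1 kcal/mol above the separated molecules, in free energy (low modes after Grimme, 1 M) at ωB97M-V/def2-TZVP//B3LYP-D3(BJ)/def2-SVP in the gas phase.

Where else can you start the count? Begin at the complex of the two partners and you meet a barrier of 24.0 kcal/mol above the complex of the two partners, in electronic energy at ωB97M-V/def2-TZVP//B3LYP-D3(BJ)/def2-SVP in the gas phase. Beside it stands a barrier of 26.8 kcal/mol above the complex of the two partners, in free energy (harmonic, 1 atm) at ωB97M-V/def2-TZVP//B3LYP-D3(BJ)/def2-SVP in the gas phase. How far apart do the two zeros lie? Counted from the complex of the two partners the barrier in electronic energy at B3LYP-D3(BJ)/def2-SVP in the gas phase is 9.4 kcal/mol higher than counted from the separated molecules. The depth of the complex is no sharp number here: in a double-zeta basis close partners borrow each other's basis functions, and that lowers both the complex and the transition state by a few kcal/mol against the separated molecules.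

Where does the step lead? The path carries a reaction energy that comes to -65.3 kcal/mol between the minima at the two ends of the path, in electronic energy at ωB97M-V/def2-TZVP//B3LYP-D3(BJ)/def2-SVP in the gas phase. It also carries a reaction energy that comes to -63.2 kcal/mol between the minima at the two ends of the path, in electronic energy at B3LYP-D3(BJ)/def2-SVP in the gas phase. The full step has a reaction energy that comes to -73.1 kcal/mol between the separate, relaxed molecules of the two sides, in electronic energy at ωB97M-V/def2-TZVP//B3LYP-D3(BJ)/def2-SVP in the gas phase. The blind forecast of -60.0 kcal/mol for the reaction energy in electronic energy between the separate, relaxed molecules of the two sides at ωB97M-V/def2-TZVP//B3LYP-D3(BJ)/def2-SVP in the gas phase turned out 13.1 kcal/mol too high.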